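The forecaster could see the two starting molecules, the product, the bonds that change, and the level and medium of the calculation. It could see no energy, no length and no charge from that calculation.

The drawing it worked from is `[CH2:4]=[N+:2]=[N-:9].c1cncc(C[C:5]#[CH:3])c1>>c1cncc(C[C:5]2=[CH:3][N:9]=[N:2][CH2:4]2)c1`. As drawn, from left to right, this step is a 1,3-dipolar cycloaddition of a diazo compound to an alkyne. Partner A is `[CH2:4]=[N+:2]=[N-:9]`, which bears N2, C4 and N9, and partner B is `[CH:3]#[C:5]Cc1cccnc1`, which bears C3 and C5.

Read the drawing the way you read any scheme on a whiteboard. Partner A is a chain of three heavy atoms. C4 carries two hydrogens and is double-bonded to N2, N2 carries the formal plus charge, and N9 at the far end carries the formal minus charge. Partner B has a triple bond between C3 and C5. C3 is the end of the chain and carries one hydrogen. C5 carries a methylene group, and that methylene links to a pyridine ring. Two bonds form: C4-C5 and N9-C3. They close a ring of five atoms: C4, C5, C3, N9 and N2. In the product, C4-N2 drops to a single bond and C5-C3 drops to a double bond. The methylene group and the pyridine ring stay as they are.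

The forecaster reasoned that the methylene group would insulate the pyridine ring from the triple bond. It reasoned that the ring would act mainly as a weakly withdrawing, alkyl-type group. The forecaster concluded that partner B should behave like a simple alkyl alkyne. The forecaster argued that bringing two molecules together in one step would carry an entropy cost, and that this cost would push the free-energy barrier up. From there it reasoned its way to one figure for that barrier.

The forecaster expected C4-C5 to be the tighter of the two forming bonds at the transition state. It reasoned that C4 would be the nucleophilic end of partner A and that C5 would be the electrophilic carbon of partner B. The forecaster thought that N9-C3 would trail slightly. It guessed one length for each bond. The forecaster pictured the alkyne still nearly straight and partner A only slightly bent at that point. It concluded that the transition state would be early.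

Now to the same two molecules in the calculation. The setting, unless another is named: free energy (harmonic, 1 M), ωB97M-V/def2-TZVP//B3LYP-D3(BJ)/def2-SVP, the gas phase, with a barrier measured from the separated molecules. The path runs in one stage, and the saddle point has a single imaginary frequency of 482i cm-1. Start with the height of that saddle point, where the calculation arrives at a barrier of 12.4 kcal/mol in electronic energy above the separated molecules at B3LYP-D3(BJ)/def2-SVP in the gas phase. With the saddle point and the minima on both sides kept as optimised at B3LYP-D3(BJ)/def2-SVP, the barrier in free energy (harmonic, 1 M) above the separated molecules in the gas phase comes to 23.7 kcal/mol at B3LYP-D3(BJ)/def2-SVP, 28.1 kcal/mol at B3LYP/6-31G(d), 21.8 kcal/mol at B3LYP-D3(BJ)/6-31G(d), 26.7 kcal/mol at M06-2X/6-311+G(d,p) and 27.2 kcal/mol at ωB97M-V/def2-TZVP. The blind forecast of 25.0 kcal/mol for the barrier in free energy (harmonic, 1 M) above the separated molecules at ωB97M-V/def2-TZVP//B3LYP-D3(BJ)/def2-SVP in the gas phase proved 2.2 kcal/mol too low.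

The step as a whole has a reaction energy that comes to -41.5 kcal/mol in free energy (harmonic, 1 M) between the separate, relaxed molecules of the two sides at ωB97M-V/def2-TZVP//B3LYP-D3(BJ)/def2-SVP in the gas phase.

What does the saddle point pay for? The cost of reshaping comes in two parts: 17.1 kcal/mol of electronic energy to distort partner A into its transition-state shape at B3LYP-D3(BJ)/def2-SVP in the gas phase, and 9.7 kcal/mol of electronic energy to distort partner B into its transition-state shape at B3LYP-D3(BJ)/def2-SVP in the gas phase. Against that stands an electronic interaction energy of -14.3 kcal/mol between the two distorted partners at the transition state at B3LYP-D3(BJ)/def2-SVP in the gas phase.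

Next, the two forming bonds, one at a time. The optimised structure has C4-C5 measuring 2.23 Å at the transition state. The forecast of 2.20 Å for C4-C5 proved 0.03 Å too short, which counts as a hit. On the nitrogen side the structure shows N9-C3 measuring 2.33 Å. The forecast of 2.35 Å for N9-C3 proved 0.02 Å too long, which counts as a hit. The product has C4-C5 measuring 1.49 Å at the product end of the path and N9-C3 measuring 1.43 Å.

On the orbital side, the gap from the HOMO of partner A to the LUMO of partner B at B3LYP-D3(BJ)/def2-SVP, 5.2 eV, is smaller than the gap from the HOMO of partner B to the LUMO of partner A at B3LYP-D3(BJ)/def2-SVP, 5.6 eV. How far has charge moved at the saddle point? Bond orders are Wiberg bond orders in the IAO basis and charges are IAO charges, at B3LYP-D3(BJ)/def2-SVP. Partner A has given up 0.10 e of charge at the transition state, and partner B has taken up 0.10 e of charge at the transition state.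

The forming bonds in that structure show C4-C5 with a bond order of 0.32 at the transition state and N9-C3 with a bond order of 0.26. The bonds already present in the partners show C4-N2 with a bond order of 1.32, C5-C3 with a bond order of 2.56 and N2-N9 with a bond order of 2.30. Measured along the path, C4-C5 has made 31% of its change in bond order, and N9-C3 has made 24% of its change in bond order. On average the two forming bonds stand at 27% of their change in bond order, with a synchronicity of 0.87 at the transition state. The blind forecast that the transition state would be early holds: the transition state is early.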